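Bonds to sort out in `CC(C)(C)[N+:9](=[CH2:4])[O-:2].CO[C:1]#[C:8]C>>CO[C:1]1=[C:8](C)[CH2:4][N:9](C(C)(C)C)[O:2]1`: C4-C8 forms and O2-C1 forms. C4 is the methylene end of the left-hand partner, and it ends up on C8, the alkyne carbon with the methyl group. O2 carries the formal negative charge and ends up on C1, the alkyne carbon with the methoxy group. C4-N9 drops to a single bond. C8-C1 is drawn triple on the left and double on the right. Closing both new bonds gives a five-membered ring in the product, with N9 still carrying its tert-butyl group.

The step drawn here, read from left to right, is a 1,3-dipolar cycloaddition of a nitrone to an alkyne.

Note on the structures: the saddle point and the minima on both sides were optimised at B3LYP-D3(BJ)/def2-SVP. At that saddle point the reacting atoms form a ring of five atoms. Every other level here is a single point on those same structures. Open questions for my later self: how high is the barrier at each level, what is the reaction energy at each, and how far does each single point sit from the level of the geometry?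

For the bookkeeping: unless something else is named, barriers are counted from the separated molecules and given in electronic energy, in the gas phase, at B3LYP-D3(BJ)/def2-SVP. The optimised saddle point comes with a 7.6 kcal/mol barrier above the separated molecules, in electronic energy at B3LYP-D3(BJ)/def2-SVP in the gas phase. Keeping those structures, the next single point gives a 12.3 kcal/mol barrier above the separated molecules, in electronic energy at B3LYP-D3(BJ)/def2-TZVP//B3LYP-D3(BJ)/def2-SVP in the gas phase. Changing both functional and basis set, on those structures again, the calculation arrives at a 13.4 kcal/mol barrier above the separated molecules, in electronic energy at ωB97X-D/6-311+G(d,p)//B3LYP-D3(BJ)/def2-SVP in the gas phase.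

Now the reaction energies, in the same order of levels. The optimised minima come to a -56.5 kcal/mol reaction energy between the separate, relaxed molecules of the two sides, in electronic energy at B3LYP-D3(BJ)/def2-SVP in the gas phase. Next comes a -49.5 kcal/mol reaction energy between the separate, relaxed molecules of the two sides, in electronic energy at B3LYP-D3(BJ)/def2-TZVP//B3LYP-D3(BJ)/def2-SVP in the gas phase. The third entry is a -56.0 kcal/mol reaction energy between the separate, relaxed molecules of the two sides, in electronic energy at ωB97X-D/6-311+G(d,p)//B3LYP-D3(BJ)/def2-SVP in the gas phase.

Then the shifts, taken against the level of the geometry and in the same order. How far is each single point from it? Set against B3LYP-D3(BJ)/def2-SVP, B3LYP-D3(BJ)/def2-TZVP//B3LYP-D3(BJ)/def2-SVP raises the barrier, counted from the separated molecules, by 4.7 kcal/mol; both barriers are in electronic energy in the gas phase. For the second single point, set against B3LYP-D3(BJ)/def2-SVP, ωB97X-D/6-311+G(d,p)//B3LYP-D3(BJ)/def2-SVP raises the barrier, counted from the separated molecules, by 5.8 kcal/mol; both barriers are in electronic energy in the gas phase.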